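`N#CCC[C@:9]1([Cl:2])[N:4]=[N:8]1>>N#CCC[C:9][Cl:2].[N:4]#[N:8]`

`FC(F)(F)OC[C@@:9]1([Cl:2])[N:4]=[N:8]1>>FC(F)(F)OC[C:9][Cl:2].[N:4]#[N:8]`

Read from left to right, both reactions drawn here are of one class: each is a loss of dinitrogen from a diazirine to a carbene.

Same in both: a three-membered diazirine ring with a chlorine and a side chain on its one carbon. By the labels, the ring is C9, N4 and N8, with N4 and N8 joined by a double bond and Cl2 sitting on C9. These labels mean the same atoms in the cyanomethyl member and the trifluoromethoxy member. Two bonds break, C9-N4 and C9-N8, and no new bond forms between separate atoms. N4 and N8 leave as dinitrogen, drawn with a triple bond. Cl2 and the side chain stay on C9.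

The side chain starts with an unlabelled methylene carbon on C9, and both members share that too. The one changed group hangs from this methylene. The cyanomethyl member has a cyanomethyl group there: a second methylene carbon bearing a cyano group. The trifluoromethoxy member has a trifluoromethoxy group there: an oxygen bound to a carbon with three fluorines. Note the position: the group is neither on C9 nor next to it, and its attaching atom is two bonds from C9. Products for each member: dinitrogen plus the carbene, with C9 bound to Cl2 and the methylene carbon alone.

Either member's barrier starts from the reactant at its lowest located minimum; gaps of 1.0 kcal/mol or less are left uncalled; every barrier below is an electronic energy in the gas phase; the geometries come from B3LYP-D3(BJ)/def2-SVP for both levels.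

For the cyanomethyl member the barrier at B3LYP/def2-SVP is 34.0 kcal/mol, for the trifluoromethoxy member it is 32.3 kcal/mol: the two lie 1.7 kcal/mol apart, and the trifluoromethoxy member has the lower barrier.

The barriers at B3LYP-D3(BJ)/def2-SVP are 33.4 kcal/mol for the cyanomethyl member and 31.8 kcal/mol for the trifluoromethoxy member: the two lie 1.6 kcal/mol apart, and the trifluoromethoxy member has the lower barrier.

The barriers move by -0.6 kcal/mol for the cyanomethyl member and by -0.5 kcal/mol for the trifluoromethoxy member between B3LYP/def2-SVP and B3LYP-D3(BJ)/def2-SVP; the gap, the trifluoromethoxy member's barrier less the cyanomethyl member's, goes from -1.7 kcal/mol to -1.6 kcal/mol: a move of 0.1 kcal/mol.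

For the 102 pairs counted in this class, which 78 reactions make up, a single barrier moves by a median of 0.5 kcal/mol, the gap of a pair by a median of 0.4 kcal/mol, signs left aside; eight of ten gaps keep within 0.7 kcal/mol; where the gap is called at B3LYP/def2-SVP, in 61 pairs, the order holds at B3LYP-D3(BJ)/def2-SVP in 55, turns in none and is too close to call in 6; this pair is among those counted.

For a further pair of this class, the gap at B3LYP-D3(BJ)/def2-SVP is usually found within 0.7 kcal/mol of the gap at B3LYP/def2-SVP; a barrier by itself moves by 0.5 kcal/mol in the median, more than a gap (0.4 kcal/mol) but less than twice as far; these numbers are on the change of level alone, not on how true either level is.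

For this pair the gap's move is 0.1 kcal/mol: within the 0.7 kcal/mol of eight in ten; the trifluoromethoxy member has the lower barrier at B3LYP/def2-SVP and at B3LYP-D3(BJ)/def2-SVP alike: the order holds.

How often such an estimate holds was counted on some computed cases of the class; for further cases it may hold less often.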